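Bonds to track in `C[O:9][C:6][CH2:3]C1OCCO1>>C[O:9]/[CH:6]=[CH:3]\C1OCCO1`: H3-C6 forms and H3-C3 breaks. The step drawn here, read from left to right, is a 1,2-shift of hydrogen in a singlet carbene.

Reading the left side: C6 is bonded to O9 and C3 and to nothing else, and O9 carries a methyl group. C3 holds H3, a second hydrogen and a carbon of the ring. That ring has five atoms, two of them oxygens, and none of its bonds is drawn changing. On the right side, C6 holds O9 and the former H3, and C3-C6 rises to a double bond. The second hydrogen stays on C3.

Note for later: the saddle point and the minima on both sides were optimised at B3LYP-D3(BJ)/def2-SVP, and every other level here is a single point on those geometries. What does it cost to carry H3 from C3 over to C6? How far does that number differ from level to level? The level is B3LYP-D3(BJ)/def2-SVP in the gas phase and the energies are given in electronic energy, unless something else is named; a barrier is counted from the reactant at its lowest located minimum.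

At the geometry's own level, the hydrogen shift has a 26.6 kcal/mol barrier in electronic energy above the reactant at its lowest located minimum at B3LYP-D3(BJ)/def2-SVP in the gas phase. The first single point puts the saddle point at a 27.2 kcal/mol barrier in electronic energy above the reactant at its lowest located minimum at M06-2X/6-311+G(d,p)//B3LYP-D3(BJ)/def2-SVP in the gas phase. The second single point gives a 27.0 kcal/mol barrier in electronic energy above the reactant at its lowest located minimum at ωB97M-V/def2-TZVP//B3LYP-D3(BJ)/def2-SVP in the gas phase.

Now the two ends of the step, with the same questions in mind. The geometry's own level has a -46.6 kcal/mol reaction energy in electronic energy between the separate, relaxed molecules of the two sides at B3LYP-D3(BJ)/def2-SVP in the gas phase. The first single point comes to a -45.6 kcal/mol reaction energy in electronic energy between the separate, relaxed molecules of the two sides at M06-2X/6-311+G(d,p)//B3LYP-D3(BJ)/def2-SVP in the gas phase. The second arrives at a -44.9 kcal/mol reaction energy in electronic energy between the separate, relaxed molecules of the two sides at ωB97M-V/def2-TZVP//B3LYP-D3(BJ)/def2-SVP in the gas phase.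

Back to the barrier, for the shifts, taken in the order used above. Set against B3LYP-D3(BJ)/def2-SVP, M06-2X/6-311+G(d,p)//B3LYP-D3(BJ)/def2-SVP moves the barrier, counted from the reactant at its lowest located minimum, by 0.6 kcal/mol, which counts as about the same, both in electronic energy in the gas phase. For the second single point, set against B3LYP-D3(BJ)/def2-SVP, ωB97M-V/def2-TZVP//B3LYP-D3(BJ)/def2-SVP moves the barrier, counted from the reactant at its lowest located minimum, by 0.4 kcal/mol, which counts as about the same, both in electronic energy in the gas phase.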